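`C[C:7](=[S:3])[O:8][c:4]1ccccc1C1CCC1`

Trust nothing that the drawing does not show, and start with the drawing. C7 carries a methyl group, a double bond to S3 and a single bond to O8. O8 joins C7 to C4, a carbon of a benzene ring, and the ring atom next to C4 bears a cyclobutyl group. As drawn, the reaction is `C[C:7](=[S:3])[O:8][c:4]1ccccc1C1CCC1>>C[C:7]([S:3][c:4]1ccccc1C1CCC1)=[O:8]`.

As drawn, from left to right, this step is a 1,3 shift of an aryl group from oxygen to sulfur in O-aryl thiono compounds.

Compare the two sides atom by atom. On the left S3 has one neighbour, C7, and O8 has two, C7 and C4. On the right S3 has two neighbours, C7 and C4, and O8 has one, C7. C7 keeps its methyl group and stays bonded to both O8 and S3, and the cyclobutyl group stands on the same ring atom in both structures. So C4-S3 forms, C4-O8 breaks, O8-C7 rises to a double bond and C7-S3 drops to a single bond.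

Every number from here on needs its terms: unless something else is named, barriers are counted from the minimum at the reactant end of the path and given in electronic energy, in the gas phase, at B3LYP-D3(BJ)/def2-SVP. For the bonds, the bond orders are of Wiberg's kind, in the IAO basis.

Look at C4 with its two neighbours, S3 and O8: how far from C4 does each stand near the opening of the stretch in which the bonds change? In the calculation, 3% into the stretch of the path in which the bonds change, the electronic energy at B3LYP-D3(BJ)/def2-SVP in the gas phase stands at 17.0 kcal/mol above the minimum at the reactant end of the path; C4-S3 is 2.60 Å long (bond order 0.07), C4-O8 is 1.48 Å long (0.89).

And the transition state: where on that stretch does it lie? The calculation has it that the transition state lies at 49% of the stretch of the path in which the bonds change. How high does it stand? The calculation finds a barrier that comes to 41.5 kcal/mol in electronic energy above the minimum at the reactant end of the path at B3LYP-D3(BJ)/def2-SVP in the gas phase, and beside it stands a barrier that comes to 44.0 kcal/mol in electronic energy above the minimum at the reactant end of the path at ωB97M-V/def2-TZVP//B3LYP-D3(BJ)/def2-SVP in the gas phase. Is it early, central or late by its bond orders? The two forming and breaking bonds have made 54% of their change in bond order at the transition state, on average: by that measure (under 40% early, over 60% late) it is central; where it lies on the way, in per cent of the stretch, is another measure.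

Along the path the bonds change in one stage.

Now C4-O8 and C4-S3 once more: how long are they on the far side of the transition state? On the computed path, 76% into the stretch of the path in which the bonds change, the electronic energy at B3LYP-D3(BJ)/def2-SVP in the gas phase stands at 31.1 kcal/mol above the minimum at the reactant end of the path; C4-S3 is 2.16 Å long (bond order 0.83), C4-O8 is 2.13 Å long (0.11). As computed, at 76% of that stretch the path is not yet at its end: the energy there lies 41.2 kcal/mol above the minimum at the product end of the path. For the whole step, the calculation gives a -10.1 kcal/mol reaction energy in electronic energy between the minima at the two ends of the path at B3LYP-D3(BJ)/def2-SVP in the gas phase.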